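`O=[C:6]=[C:2](F)F.CC[C:8]#[C:3]OC(F)(F)F`

What does it do to this ring closure when the group on C3 is a trifluoromethoxy group and no longer a cyclobutyl group?

Start with what stays the same. Both reactions use the same partner, `O=C=C(F)F`, and in both the other molecule is an alkyne with an ethyl group on C8. Here is the trifluoromethoxy member as drawn: `O=[C:6]=[C:2](F)F.CC[C:8]#[C:3]OC(F)(F)F>>CC[C:8]1=[C:3](OC(F)(F)F)[C:2](F)(F)[C:6]1=O`. The cyclobutyl member is drawn the same way: `O=[C:6]=[C:2](F)F.CC[C:8]#[C:3]C1CCC1>>CC[C:8]1=[C:3](C2CCC2)[C:2](F)(F)[C:6]1=O`. In each reaction two bonds form, C2-C3 and C6-C8. Each product holds a four-membered ring.

The one change sits on C3, an atom that gains a bond, so the varied group is attached directly to a reacting atom. In one member C3 carries the cyclobutyl group through carbon, and in the other it carries the trifluoromethoxy group through oxygen. C8 stands next to it across the alkyne and keeps its ethyl group.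

That leaves three questions open. What happens to the barrier? How far has each new bond come at the transition state? What charge sits on the two alkyne carbons?

Take the barrier to begin with. Here the level is ωB97M-V/def2-TZVP//B3LYP-D3(BJ)/def2-SVP in the gas phase, energies are told in electronic energy and a barrier is measured from the complex of the two partners, save where something else is named. In the calculation, going from the cyclobutyl member to the trifluoromethoxy member raises the barrier in electronic energy above the complex of the two partners at ωB97M-V/def2-TZVP//B3LYP-D3(BJ)/def2-SVP in the gas phase by 4.1 kcal/mol, from 5.9 kcal/mol to 10.0 kcal/mol.

Now look inside each transition state. The charges are IAO charges and the bond orders are of Wiberg's kind, in the IAO basis, at B3LYP-D3(BJ)/def2-SVP. The group stands on C3. The bond to ask about is therefore C2-C3, with C6-C8 as its counterpart. At the transition state of the trifluoromethoxy member, C2-C3 is less advanced than C6-C8. Likewise, at the transition state of the cyclobutyl member, C2-C3 is less advanced than C6-C8. As for the position along the path, the transition state is early in both members. The two members are about the same in the mean share of their change in bond order that the two forming bonds have made, the charge on C2, the charge on C6 and the synchronicity, all at the transition state.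

The charges on the alkyne carbons remain. Start with the atom that carries the group: the charge on C3 at the transition state of the cyclobutyl member, 0.04 e, is more negative than that at the transition state of the trifluoromethoxy member, 0.19 e. Then take its neighbour: the charge on C8 at the transition state of the cyclobutyl member, -0.01 e, is more positive than that at the transition state of the trifluoromethoxy member, -0.04 e.

Where does each path end? The reaction energy in electronic energy between the minima at the two ends of the path at ωB97M-V/def2-TZVP//B3LYP-D3(BJ)/def2-SVP in the gas phase for the trifluoromethoxy member, -80.9 kcal/mol, is lower than that for the cyclobutyl member, -70.8 kcal/mol.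

Finally, consider the energies at the level of the geometries. The cyclobutyl member has a barrier of 4.2 kcal/mol in electronic energy above the complex of the two partners at B3LYP-D3(BJ)/def2-SVP in the gas phase for the cyclobutyl member. The trifluoromethoxy member has a barrier of 7.7 kcal/mol in electronic energy above the complex of the two partners at B3LYP-D3(BJ)/def2-SVP in the gas phase for the trifluoromethoxy member.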